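Start with what the drawing can be held to. In `CC(=O)[N-:2]/[N+:3](C)=[N:9]/C1CC1` three nitrogens stand in a chain: N2 carries the acetyl group and the formal negative charge, N3 in the middle carries a methyl group and the formal positive charge, and N9 carries a cyclopropyl group. In `C[CH:5]=[CH2:8]` the double bond joins C5, which bears a methyl group, to C8, a methylene end. The step as drawn is `CC(=O)[N-:2]/[N+:3](C)=[N:9]/C1CC1.C[CH:5]=[CH2:8]>>CC(=O)[N:2]1[N:3](C)[N:9](C2CC2)[C@@H:5](C)[CH2:8]1`. The step drawn here, read from left to right, is a 1,3-dipolar cycloaddition of an azimine to an alkene.

Now check the connections. N9-C5 forms and N2-C8 forms, so the carbon with the methyl group ends up on the nitrogen with the cyclopropyl group, and the methylene end on the nitrogen with the acetyl group. N3 takes on no new bond. N9-N3 drops to a single bond, and C5-C8 drops to a single bond. The formal charges on N2 and N3 are gone from the drawing on the right. The product as drawn holds a five-membered ring of three nitrogens and two carbons. That much is bookkeeping; the drawing says nothing of the path.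

Terms need fixing next. The level is B3LYP-D3(BJ)/def2-SVP in the gas phase and the energies are given in electronic energy, unless something else is named; a barrier is counted from the complex of the two partners. The charges are IAO charges and the bond orders are of Wiberg's kind, in the IAO basis.

Take the pairs N9 with C5 and N2 with C8. How far apart do they stand partway up, and at what energy? At 24% of the stretch of the path in which the bonds change the electronic energy at B3LYP-D3(BJ)/def2-SVP in the gas phase is 8.7 kcal/mol above the complex of the two partners, with N9-C5 at 2.54 Å (bond order 0.11), N2-C8 at 2.41 Å (0.12).

Where does the transition state lie? The transition state comes at 54% of the stretch of the path in which the bonds change. How far have the bond changes come by then? Judged by how far the bond changes have come, the transition state is early. Is there any stop on the way, any intermediate between the two ends? The path runs in one stage. How high is the pass itself? The calculation gives a barrier of 14.3 kcal/mol in electronic energy above the complex of the two partners at B3LYP-D3(BJ)/def2-SVP in the gas phase. Beside it stands a barrier of 19.3 kcal/mol in electronic energy above the complex of the two partners at ωB97M-V/def2-TZVP//B3LYP-D3(BJ)/def2-SVP in the gas phase.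

Can N2-C8 and N9-C5 be told apart at that saddle point, or do they change together? At the transition state, N2-C8 and N9-C5 are about equally far along. And where along the stretch does each of them reach its midway mark? N9-C5 is half changed at 62% of the stretch of the path in which the bonds change, and N2-C8 is half changed at 61% of that stretch.

What is left to ask of N9-C5 and N2-C8 where the stretch closes? At 100% of the stretch of the path in which the bonds change the electronic energy at B3LYP-D3(BJ)/def2-SVP in the gas phase is 19.9 kcal/mol below the complex of the two partners, with N9-C5 at 1.59 Å (bond order 0.91), N2-C8 at 1.54 Å (0.94). The point at 100% of that stretch is not the path's end: its energy stands 8.7 kcal/mol above the minimum at the product end of the path. Computed for the step is a reaction energy of -28.6 kcal/mol in electronic energy between the minima at the two ends of the path at B3LYP-D3(BJ)/def2-SVP in the gas phase.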